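Which alkene carbon picks up the oxygen when these two partners join: the substituted one or the bare methylene end?

Partners: `[CH2:6]=[O+:7][O-:5]` and `Brc1ccc([CH:8]=[CH2:4])cc1`. In the first, C6 is the methylene carbon, O7 the central oxygen with the formal plus charge, and O5 the terminal oxygen with the formal minus charge. In the second, C8 carries the bromophenyl ring and C4 is the bare methylene end.

Orientation one is drawn in `[CH2:6]=[O+:7][O-:5].Brc1ccc([CH:8]=[CH2:4])cc1>>Brc1ccc([C@H:8]2[O:5][O:7][CH2:6][CH2:4]2)cc1`: C6-C4 forms and O5-C8 forms, which puts the substituted carbon at oxygen. Orientation two is drawn in `[CH2:6]=[O+:7][O-:5].Brc1ccc([CH:8]=[CH2:4])cc1>>Brc1ccc([C@H:8]2[CH2:6][O:7][O:5][CH2:4]2)cc1`: C6-C8 forms and O5-C4 forms, which puts the substituted carbon at carbon. In both, C6-O7 drops to a single bond and C4-C8 drops to a single bond. Products as drawn: `Brc1ccc([C@@H]2CCOO2)cc1` and `Brc1ccc([C@H]2CCOO2)cc1` for orientation one, with opposite configuration at the substituted carbon, and `Brc1ccc(C2COOC2)cc1` for orientation two. The first two are mirror images, and each path of orientation one gives both. Each ring has five atoms, two of them adjacent oxygens. Each orientation also goes by two names, endo and exo, giving four paths.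

Open points: how far have the new bonds come at each transition state, what barrier does each path have, and do orientation or the endo and exo names separate them?

Begin with the substituted carbon at oxygen, endo member. The optimised structure has lengths of 2.51 Å for C6-C4 and 2.55 Å for O5-C8 at the transition state of the endo substituted carbon at oxygen path. For progress, the bond orders are of Wiberg's kind, in the IAO basis, at B3LYP-D3(BJ)/def2-SVP, and the two forming bonds have made 15% of their change in bond order on average at the transition state of the endo substituted carbon at oxygen path. Energies next: what follows is electronic energy at ωB97M-V/def2-TZVP on geometries from B3LYP-D3(BJ)/def2-SVP in the gas phase wherever nothing else is named, with each barrier counted from the separated molecules. This path has a barrier on the endo substituted carbon at oxygen path of -3.8 kcal/mol in electronic energy above the separated molecules at ωB97M-V/def2-TZVP//B3LYP-D3(BJ)/def2-SVP in the gas phase.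

Its exo counterpart shows lengths of 2.47 Å for C6-C4 and 2.57 Å for O5-C8 at the transition state of the exo substituted carbon at oxygen path, and the two forming bonds have made 15% of their change in bond order on average. This path comes to a barrier on the exo substituted carbon at oxygen path of -4.9 kcal/mol in electronic energy above the separated molecules at ωB97M-V/def2-TZVP//B3LYP-D3(BJ)/def2-SVP in the gas phase.

Now the substituted carbon at carbon, exo member, with lengths of 2.51 Å for C6-C8 and 2.29 Å for O5-C4 at the transition state of the exo substituted carbon at carbon path; here the two forming bonds have made 21% of their change in bond order on average. This path has a barrier on the exo substituted carbon at carbon path of -3.8 kcal/mol in electronic energy above the separated molecules at ωB97M-V/def2-TZVP//B3LYP-D3(BJ)/def2-SVP in the gas phase.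

The endo member shows lengths of 2.47 Å for C6-C8 and 2.36 Å for O5-C4 at the transition state of the endo substituted carbon at carbon path, and the two forming bonds have made 20% of their change in bond order on average. This path comes to a barrier on the endo substituted carbon at carbon path of -4.1 kcal/mol in electronic energy above the separated molecules at ωB97M-V/def2-TZVP//B3LYP-D3(BJ)/def2-SVP in the gas phase.

All four side by side: the series has a range of 1.1 kcal/mol between the lowest and the highest value of the barrier in electronic energy above the separated molecules at ωB97M-V/def2-TZVP//B3LYP-D3(BJ)/def2-SVP in the gas phase in the series. Next, one path from each orientation: the barrier in electronic energy above the separated molecules at ωB97M-V/def2-TZVP//B3LYP-D3(BJ)/def2-SVP in the gas phase of the exo substituted carbon at oxygen path and that of the endo substituted carbon at carbon path lie 0.8 kcal/mol apart, which counts as about the same. On the opening question, the exo substituted carbon at oxygen path and the endo substituted carbon at carbon path lie too close to name a winner.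

Within each orientation, what do the endo and exo names do? For the oxygen pair, the barrier in electronic energy above the separated molecules at ωB97M-V/def2-TZVP//B3LYP-D3(BJ)/def2-SVP in the gas phase on the exo substituted carbon at oxygen path, -4.9 kcal/mol, is lower than that on the endo substituted carbon at oxygen path, -3.8 kcal/mol. For the carbon pair, the barrier in electronic energy above the separated molecules at ωB97M-V/def2-TZVP//B3LYP-D3(BJ)/def2-SVP in the gas phase on the exo substituted carbon at carbon path, -3.8 kcal/mol, and that on the endo substituted carbon at carbon path, -4.1 kcal/mol, are about the same.

What about the transition states themselves? The transition state is early in all four paths. How evenly do the two new bonds form? In rising order of the synchronicity at the transition state: the endo substituted carbon at oxygen path, 0.79, and the exo substituted carbon at oxygen path, 0.79, about the same; the exo substituted carbon at carbon path, 0.94, and the endo substituted carbon at carbon path, 0.97, about the same. Bond by bond, at the transition state of the exo substituted carbon at carbon path, O5-C4 and C6-C8 are about equally far along, and O5-C4 and C6-C8 are about equally far along at the transition state of the endo substituted carbon at carbon path.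

And the products? In rising order of the reaction energy in electronic energy between the separate, relaxed molecules of the two sides at ωB97M-V/def2-TZVP//B3LYP-D3(BJ)/def2-SVP in the gas phase: the endo substituted carbon at oxygen path, -70.1 kcal/mol, and the exo substituted carbon at oxygen path, -70.1 kcal/mol, about the same; the endo substituted carbon at carbon path, -68.9 kcal/mol, and the exo substituted carbon at carbon path, -68.9 kcal/mol, about the same.

Last, the pair from the verdict at the geometry's own level: the calculation has a barrier on the exo substituted carbon at oxygen path of -7.5 kcal/mol in electronic energy above the separated molecules at B3LYP-D3(BJ)/def2-SVP in the gas phase. Beside it stands a barrier on the endo substituted carbon at carbon path of -7.0 kcal/mol in electronic energy above the separated molecules at B3LYP-D3(BJ)/def2-SVP in the gas phase.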